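`CC(=O)[N-:6]/[N+:7](C)=[N:4]/C.C[Se][CH:1]=[CH2:3]>>C[Se][C@@H:1]1[N:6](C(C)=O)[N:7](C)[N:4](C)[CH2:3]1`

`CC(=O)[N-:6]/[N+:7](C)=[N:4]/C.C1CC1[CH:1]=[CH2:3]>>CC(=O)[N:6]1[N:7](C)[N:4](C)[CH2:3][C@@H:1]1C1CC1`

The pair shown is made of two reactions of a single class: from left to right as drawn, a 1,3-dipolar cycloaddition of an azimine to an alkene each time.

One group on C1 is the whole change between the two: a methylseleno group in the methylseleno member, a cyclopropyl group in the cyclopropyl member. Left-hand side, both members: one azimine, with an acetyl group on N6, methyl groups on N7 and N4, a negative formal charge on N6 and a positive one on N7, plus an alkene whose C1 carries the varied group and whose C3 is a methylene end. Right-hand side, both members: one neutral molecule, a five-membered ring of C1, N6, N7, N4 and C3. Two bonds are new there, N4-C3 and N6-C1. The double bond N4-N7 drops to a single bond, and the double bond C3-C1 drops to a single bond. No bond is gone outright. Now the group: it stands on C1 on both sides, directly on an atom whose bonds change. In the methylseleno member the selenium is the atom bonded to C1; in the cyclopropyl member it is a carbon of the three-membered ring. On the right-hand side, C1 is the ring atom between N6 and C3, so the group stands next to both of them.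

The level B3LYP-D3(BJ)/def2-SVP and electronic energy are common to the four reaction energies; reactants and products keep their gas-phase structures, and the solvent model is applied to these in a single-point calculation; a difference of 1.0 kcal/mol or less is too close to call; above that, the lower reaction energy is the more negative or less positive one; either member's reaction energy is a difference between the separate, relaxed molecules of the two sides: right-hand side less left-hand side.

In the gas phase the reaction energy of the methylseleno member is -44.7 kcal/mol and that of the cyclopropyl member -51.8 kcal/mol: the cyclopropyl member is lower in reaction energy by 7.1 kcal/mol.

For the reaction energy in a conductor-like polarizable continuum model of acetonitrile the calculation returns -40.1 kcal/mol for the methylseleno member and -46.2 kcal/mol for the cyclopropyl member: a difference of 6.1 kcal/mol, and the cyclopropyl member lies lower.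

Subtracting the methylseleno member's reaction energy from the cyclopropyl member's gives the energy of a formal exchange: the cyclopropyl member's reaction forwards, the methylseleno member's backwards.

Between the gas phase and the conductor-like model of acetonitrile the shifts in reaction energy are +4.6 kcal/mol for the methylseleno member, +5.6 kcal/mol for the cyclopropyl member; that takes the difference from -7.1 kcal/mol to -6.1 kcal/mol: a change of 1.0 kcal/mol.

From 214 reactions of this class 289 pairs were formed and counted: 1.0 kcal/mol is the median size of a difference's change, 6.1 kcal/mol that of a reaction energy's shift; in eight pairs out of ten the change is 1.7 kcal/mol or less; ranking is possible in the gas phase for 224 pairs: in the conductor-like model of acetonitrile the ranking comes out the same in 193, opposite in 1, too close to call in 30; this pair was itself counted.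

If the pair is a new one of this class, the difference in the gas phase serves as the estimate in the conductor-like model of acetonitrile, to within 1.7 kcal/mol eight times out of ten; of the 224 ranked pairs the ranking survives in 193; single reaction energies are shifted at least twice as much, 6.1 kcal/mol against 1.0 kcal/mol in the median; the counts compare one setting with the other and give no verdict on the continuum model.

This pair: a change of 1.0 kcal/mol in the difference, within the 1.7 kcal/mol that covers eight pairs in ten; and the cyclopropyl member keeps the lower reaction energy from the gas phase to the conductor-like model of acetonitrile.

How often such an estimate holds was counted on some computed cases of the class; for further cases it may hold less often.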